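Which bonds have to be made and broken in `O=C(C(F)(F)F)[C@H:8]1[CH:7]=[CH:4][CH2:9][C:2](=O)[O:5]1>>O=[C:2]=[O:5].O=C(C(F)(F)F)/[CH:8]=[CH:7]/[CH:4]=[CH2:9]`, and what does the calculation say of the barrier of this step?

As drawn, from left to right, this step is a retro-hetero-Diels-Alder loss of carbon dioxide from a 3,6-dihydro-2-pyranone to a diene.

C9-C2 and C8-O5 are the two bonds that break, and no new pair of atoms becomes bonded. O5-C2 rises to a double bond, as do C7-C8 and C9-C4, while C4-C7 drops to a single bond. The reactant is a six-membered ring of C8, C7, C4, C9, C2 and O5, a cyclic ester with its carbonyl carbon at C2 and its ring oxygen at O5. C8 carries one hydrogen and the trifluoroacetyl group and is the one stereocentre of the reactant; C7 and C4 carry one hydrogen each, and C9 carries two. C2 carries its carbonyl oxygen and no hydrogen, and with O5 it forms carbon dioxide, a linear molecule with C2 between two oxygens. The other product is an open chain of four carbons from C8 to C9, with a methylene end at C9 and the trifluoroacetyl group trans to C4 across C7-C8.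

As its zero a barrier has the reactant at its lowest located minimum; every structure stays as optimised in the gas phase; a solvent model changes the energy alone; the barriers told here are electronic energies, all at B3LYP-D3(BJ)/def2-SVP. In a conductor-like polarizable continuum model of acetonitrile this step's barrier is 37.9 kcal/mol; in the SMD (solvation model based on density) continuum model of acetonitrile it is 38.4 kcal/mol, a shift of +0.5 kcal/mol with the change of model. Taking the 493 counted steps of the class together, the median shift of the barrier is +0.7 kcal/mol; eight of ten lie between +0.3 kcal/mol and +1.1 kcal/mol; this step is one of the counted; it lies within that span. For a further step that belongs to this class, the class's rule gives that step's barrier in the SMD model of acetonitrile as the one in the conductor-like model of acetonitrile plus 0.7 kcal/mol, in most cases within 0.4 kcal/mol, the farthest that the span runs from its median; the margin is on the shift alone, not on how true either model is; at 0.4 kcal/mol the margin is over half of the median's 0.7 kcal/mol: the rule says which way the barrier shifts rather than how far. Worked through for this step, 37.9 kcal/mol plus 0.7 kcal/mol equals 38.6 kcal/mol, beside 38.4 kcal/mol computed in the SMD model of acetonitrile, a distance of 0.2 kcal/mol, inside the margin; had nothing been added, 0.5 kcal/mol would lie between the two.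

How often such an estimate holds was counted on some computed cases of the class; for further cases it may hold less often.

On the same geometries the more reliable ωB97M-V/def2-TZVP puts this step's gas-phase barrier 7.1 kcal/mol higher than B3LYP-D3(BJ)/def2-SVP does.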